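What barrier does the step `COC/[C:9]([C:5](C)=[O:7])=[C:6](\C)[CH3:8]>>COC/[C:9](=[C:5](\C)[OH:7])[C:6](C)=[CH2:8]` have at each level of theory applied to one set of structures?

H8-O7 has to form and H8-C8 has to break. H8 starts on C8, a methyl carbon on C6, and ends on O7, the oxygen on C5. A chain of atoms connects these two ends: C6 is double-bonded to C9, and C9 is joined to C5, which carries O7 as its carbonyl oxygen. In the structure drawn on the right, C8-C6 rises to a double bond, C6-C9 drops to a single bond, C9-C5 rises to a double bond and C5-O7 drops to a single bond. C9 keeps its methoxymethyl group, and C5 and C6 each keep a methyl group. The step drawn here, read from left to right, is a [1,5] sigmatropic shift of hydrogen from a methyl group, cis to the carbonyl group, to the oxygen of an enone or enal, giving a dienol.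

The saddle point and the minima on both sides were optimised at B3LYP-D3(BJ)/def2-SVP, in gas phase; every other level is a single point on those structures. Three questions are open. How high is the barrier at each level? What reaction energy does each level assign? How large is the shift of each barrier against the level of the geometry? Unless something else is named, an energy here is an electronic energy at B3LYP-D3(BJ)/def2-SVP in the gas phase, and a barrier is counted from the reactant at its lowest located minimum.

The optimisation level itself assigns the step a 26.4 kcal/mol barrier above the reactant at its lowest located minimum, in electronic energy at B3LYP-D3(BJ)/def2-SVP in the gas phase. The first single point yields a 32.2 kcal/mol barrier above the reactant at its lowest located minimum, in electronic energy at M06-2X/6-31G(d)//B3LYP-D3(BJ)/def2-SVP in the gas phase. The next one, with the same name and another basis set, yields a 29.5 kcal/mol barrier above the reactant at its lowest located minimum, in electronic energy at M06-2X/def2-TZVP//B3LYP-D3(BJ)/def2-SVP in the gas phase. The third single point brings a 28.4 kcal/mol barrier above the reactant at its lowest located minimum, in electronic energy at ωB97X-D/def2-SVP//B3LYP-D3(BJ)/def2-SVP in the gas phase. Its partner of the same name has a 29.6 kcal/mol barrier above the reactant at its lowest located minimum, in electronic energy at ωB97X-D/def2-TZVP//B3LYP-D3(BJ)/def2-SVP in the gas phase. The last single point comes out with a 29.7 kcal/mol barrier above the reactant at its lowest located minimum, in electronic energy at ωB97M-V/def2-TZVP//B3LYP-D3(BJ)/def2-SVP in the gas phase.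

Now the reaction energies, in the same order of levels. The optimisation level yields a reaction energy between the reactant and the product, each at its lowest located minimum, in electronic energy at B3LYP-D3(BJ)/def2-SVP in the gas phase that comes to 11.1 kcal/mol. The first single point has a reaction energy between the reactant and the product, each at its lowest located minimum, in electronic energy at M06-2X/6-31G(d)//B3LYP-D3(BJ)/def2-SVP in the gas phase that comes to 13.3 kcal/mol. The second has a reaction energy between the reactant and the product, each at its lowest located minimum, in electronic energy at M06-2X/def2-TZVP//B3LYP-D3(BJ)/def2-SVP in the gas phase that comes to 8.6 kcal/mol. The third has a reaction energy between the reactant and the product, each at its lowest located minimum, in electronic energy at ωB97X-D/def2-SVP//B3LYP-D3(BJ)/def2-SVP in the gas phase that comes to 11.3 kcal/mol. The fourth has a reaction energy between the reactant and the product, each at its lowest located minimum, in electronic energy at ωB97X-D/def2-TZVP//B3LYP-D3(BJ)/def2-SVP in the gas phase that comes to 10.8 kcal/mol. The fifth has a reaction energy between the reactant and the product, each at its lowest located minimum, in electronic energy at ωB97M-V/def2-TZVP//B3LYP-D3(BJ)/def2-SVP in the gas phase that comes to 10.0 kcal/mol.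

That leaves the shifts of the barrier, level by level. For the first single point, in electronic energy in the gas phase, the change from B3LYP-D3(BJ)/def2-SVP to M06-2X/6-31G(d)//B3LYP-D3(BJ)/def2-SVP raises the barrier, counted from the reactant at its lowest located minimum, by 5.8 kcal/mol. For the second, in electronic energy in the gas phase, the change from B3LYP-D3(BJ)/def2-SVP to M06-2X/def2-TZVP//B3LYP-D3(BJ)/def2-SVP raises the barrier, counted from the reactant at its lowest located minimum, by 3.1 kcal/mol. For the third, in electronic energy in the gas phase, the change from B3LYP-D3(BJ)/def2-SVP to ωB97X-D/def2-SVP//B3LYP-D3(BJ)/def2-SVP raises the barrier, counted from the reactant at its lowest located minimum, by 2.0 kcal/mol. For the fourth, in electronic energy in the gas phase, the change from B3LYP-D3(BJ)/def2-SVP to ωB97X-D/def2-TZVP//B3LYP-D3(BJ)/def2-SVP raises the barrier, counted from the reactant at its lowest located minimum, by 3.2 kcal/mol. For the fifth, in electronic energy in the gas phase, the change from B3LYP-D3(BJ)/def2-SVP to ωB97M-V/def2-TZVP//B3LYP-D3(BJ)/def2-SVP raises the barrier, counted from the reactant at its lowest located minimum, by 3.3 kcal/mol.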